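I start with what is drawn. The reactant is `C/[N:5]=[C:4](\C)[C:2](C)(N)[OH:6]`. C4 is the imine carbon. It carries a methyl group and is double-bonded to N5, and N5 carries a methyl group of its own. Next to C4 sits C2. C2 bears a methyl group, an amino group and the hydroxyl oxygen O6. So the two reacting carbons are neighbours, and each has a heteroatom on it.

Now the product, `C[N:5]1[C:2](C)(N)[C:4]1(C)[OH:6]`. I read a ring of three atoms there, built from N5, C4 and C2. The hydroxyl group has changed its carbon. With labels the whole step is `C/[N:5]=[C:4](\C)[C:2](C)(N)[OH:6]>>C[N:5]1[C:4](C)([OH:6])[C:2]1(C)N`.

I go through the bonds one at a time. C2-N5 forms. C4-O6 forms. C2-O6 breaks. C4-N5 drops to a single bond. That makes two bonds formed and one broken in the same step, with the hydroxyl group passing from C2 to C4 while N5 reaches across to C2. At the saddle point the reacting atoms C2, C4, N5 and O6 form a ring of four atoms.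

The saddle point and the minima on both sides of it were optimised at B3LYP-D3(BJ)/def2-SVP in the gas phase. All other levels are single points on those structures.

Now I need energies, and a convention comes with them: energies are given in electronic energy at B3LYP-D3(BJ)/def2-SVP in the gas phase, unless something else is named, and a barrier is counted from the minimum at the reactant end of the path.

What is open? How high is the barrier of this step? How does the number differ when I keep the structures and change the level? I commit to an order. I begin with the same level stripped of its dispersion term, then take the two levels with the triple-zeta basis set.

Shifts come ahead of the barriers. For the nearest relative of the geometry's level, in electronic energy in the gas phase, the change from B3LYP-D3(BJ)/def2-SVP to B3LYP/def2-SVP//B3LYP-D3(BJ)/def2-SVP moves the barrier, counted from the minimum at the reactant end of the path, by 0.3 kcal/mol, which counts as about the same. I note it and move on. For the next level, in electronic energy in the gas phase, the change from B3LYP-D3(BJ)/def2-SVP to M06-2X/def2-TZVP//B3LYP-D3(BJ)/def2-SVP raises the barrier, counted from the minimum at the reactant end of the path, by 4.2 kcal/mol. For the remaining level, in electronic energy in the gas phase, the change from B3LYP-D3(BJ)/def2-SVP to ωB97M-V/def2-TZVP//B3LYP-D3(BJ)/def2-SVP raises the barrier, counted from the minimum at the reactant end of the path, by 1.8 kcal/mol.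

Now the barriers themselves, in the same order. The starting value from the geometry's own level is a barrier in electronic energy above the minimum at the reactant end of the path at B3LYP-D3(BJ)/def2-SVP in the gas phase that comes to 50.4 kcal/mol. The single point that follows yields a barrier in electronic energy above the minimum at the reactant end of the path at B3LYP/def2-SVP//B3LYP-D3(BJ)/def2-SVP in the gas phase that comes to 50.7 kcal/mol. Next I write down a barrier in electronic energy above the minimum at the reactant end of the path at M06-2X/def2-TZVP//B3LYP-D3(BJ)/def2-SVP in the gas phase that comes to 54.7 kcal/mol. The list of barriers closes with a barrier in electronic energy above the minimum at the reactant end of the path at ωB97M-V/def2-TZVP//B3LYP-D3(BJ)/def2-SVP in the gas phase that comes to 52.3 kcal/mol.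

One question is left. Where does the product end of the path lie relative to the reactant end? The optimisation level has a 14.2 kcal/mol reaction energy in electronic energy between the minima at the two ends of the path at B3LYP-D3(BJ)/def2-SVP in the gas phase. Then comes a 14.5 kcal/mol reaction energy in electronic energy between the minima at the two ends of the path at B3LYP/def2-SVP//B3LYP-D3(BJ)/def2-SVP in the gas phase. The third entry is a 12.8 kcal/mol reaction energy in electronic energy between the minima at the two ends of the path at M06-2X/def2-TZVP//B3LYP-D3(BJ)/def2-SVP in the gas phase. The fourth entry is a 14.2 kcal/mol reaction energy in electronic energy between the minima at the two ends of the path at ωB97M-V/def2-TZVP//B3LYP-D3(BJ)/def2-SVP in the gas phase.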